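The reaction is `C[CH2:6][C@H:1](O)[C:3](=O)O>>C/[CH:6]=[CH:1]\O.O=[CH:3]O`: in the reactant, C1 carries a hydroxyl group and one hydrogen, C3 is the carbon of the carboxyl group attached to C1, and C6 is the methylene carbon next to C1, with a methyl group, H6 and one further hydrogen on it. Sorted by what happens to the bonds, this step stands with steps that start from one molecule, from two public data sets, recomputed at one level, in which likewise a carbon-hydrogen bond forms, a carbon-carbon bond breaks, a carbon-hydrogen bond breaks and a carbon-carbon single bond becomes a double bond. Of a structure only the changing bonds, and which of them have an atom in common, decide on membership; 10 non-hydrogen atoms is the largest member's size. The reactant `C[CH2:6][C@H:1](O)[C:3](=O)O` is an alpha-hydroxy acid, and C1 is its stereocentre. The carbon chain runs from the methyl group through C6 and C1 to C3. Two bonds break, C1-C3 and C6-H6. C3-H6 forms, and C1-C6 rises to a double bond. At the saddle point, C1, C3, H6 and C6 make up the ring of four reacting atoms. Two molecules result: the enol `C/[CH:6]=[CH:1]\O`, in which C1 bears the hydroxyl group and one hydrogen and C6 bears the methyl group and one hydrogen, and formic acid `O=[CH:3]O`, in which C3 bears the former H6, the carbonyl oxygen and the hydroxyl oxygen. The two barriers told here count from the minimum at the reactant end of the path; in this class one molecule passes through the saddle point; all at B3LYP-D3(BJ)/def2-SVP in the gas phase, the geometries and harmonic frequencies too. Zero-point energy is what a molecule's vibrations keep at absolute zero; a barrier takes in its change from starting point to saddle point. For this step the calculation gives 92.7 kcal/mol in electronic energy and 88.9 kcal/mol with zero-point energy: its correction is -3.8 kcal/mol. Over 270 counted steps of the class: a median correction of -3.7 kcal/mol, -5.7 kcal/mol to -2.9 kcal/mol for four in five; this step's correction lies inside that range. With 3.7 kcal/mol taken off, the electronic barrier met the barrier with zero-point energy within 2.0 kcal/mol in at least four of five counted steps; the same serves for a further step of the class. Tried on this step: 92.7 kcal/mol with 3.7 kcal/mol taken off comes to 89.0 kcal/mol; the calculation gives 88.9 kcal/mol: 0.1 kcal/mol off, inside the margin.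

How often such an estimate holds was counted on some computed cases of the class; for further cases it may hold less often.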